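What could the forecaster see, and what was hidden from it? It could see the two structures and the bonds that change, and it could see no energy, no distance and no charge of the calculation. The step as drawn is `CCC[C:5]1=[CH:2][CH:9]=[CH:3][C@:7]1(C)[CH:6]=O>>CCC[C@@:5]1([CH:6]=O)[CH:2]=[CH:9][CH:3]=[C:7]1C`. Both structures hold a five-membered carbon ring. In the reactant, C7 is the saturated ring carbon and bears a methyl group and the formyl carbon C6. Its neighbour C5 bears a propyl group and is double-bonded to C2, and a second double bond joins C9 and C3. As drawn, from left to right, this step is a [1,5]-sigmatropic shift of an acyl group around a cyclopentadiene ring. Reading the two sides against each other, C6-C5 forms and C6-C7 breaks. In the ring, C7-C3 and C2-C9 each rise to a double bond, while C5-C2 and C9-C3 each drop to a single bond.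

From the structures alone, three things had to be judged: the height of the barrier, the two distances to C6 and the position of the transition state. The forecaster reasoned that the two sides differed only in which alkyl group sat at the saturated position, so the step should be close to thermoneutral. It reasoned that the transition state should therefore sit midway. The forecaster thought the formyl group a good migrating group, because its carbonyl pi system could accept electron density from the diene. It expected a barrier below that of an alkyl group moving the same way. It judged the net effect of the alkyl groups on C5 and C7 to be small. Both C6-C5 and C6-C7 should be stretched beyond a single bond at the transition state. The forecaster reasoned that the forming C6-C5 would be marginally the longer of the two, because the propyl group should make that terminus slightly harder to reach.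

The first thing to establish is the height, and for that the terms of the count must be fixed. The setting, unless another is named: free energy (low modes after Grimme, 1 M), ωB97M-V/def2-TZVP//B3LYP-D3(BJ)/def2-SVP, the gas phase, with a barrier measured from the minimum at the reactant end of the path. A careful reader asks whether the surrounding medium moves the height. At B3LYP-D3(BJ)/def2-SVP, in electronic energy, the SMD (solvation model based on density) continuum model of acetonitrile in place of the gas phase moves the barrier, counted from the reactant at its lowest located minimum, by 0.9 kcal/mol: the two values count as about the same. At B3LYP-D3(BJ)/def2-SVP, in electronic energy, the SMD (solvation model based on density) continuum model of toluene in place of the gas phase moves the barrier, counted from the reactant at its lowest located minimum, by 0.6 kcal/mol: the two values count as about the same. Does the height hang on the choice of method? Keeping the structures of the saddle point and of the minima on both sides as B3LYP-D3(BJ)/def2-SVP gave them, the barrier in free energy (low modes after Grimme, 1 M) above the minimum at the reactant end of the path in the gas phase is 12.3 kcal/mol at B3LYP-D3(BJ)/def2-SVP, 12.5 kcal/mol at B3LYP-D3(BJ)/def2-TZVP, 11.7 kcal/mol at M06-2X/6-311+G(d,p), 9.7 kcal/mol at PBE0-D3(BJ)/def2-TZVP and 12.9 kcal/mol at ωB97M-V/def2-TZVP. The blind forecast of 18.0 kcal/mol for the barrier in free energy (low modes after Grimme, 1 M) above the minimum at the reactant end of the path at ωB97M-V/def2-TZVP//B3LYP-D3(BJ)/def2-SVP in the gas phase came out 5.1 kcal/mol too high.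

What kind of point is this structure, and what are its distances? The saddle point has a single imaginary frequency of 433i cm-1. For the bond that breaks, the path opens with a C6-C7 distance of 1.55 Å at the reactant end of the path and reaches a C6-C7 distance of 1.86 Å at the transition state. The forecast of 2.12 Å for C6-C7 came out 0.26 Å too long. On the forming side, the optimised structure has a C6-C5 distance of 1.87 Å. The forecast of 2.18 Å for C6-C5 came out 0.31 Å too long. The path closes with a C6-C5 distance of 1.55 Å at the product end of the path.

Distances alone leave the position of the saddle point open, and one definition has to come next. By bond order is meant the Wiberg bond order in the IAO basis, by charge the IAO charge, at B3LYP-D3(BJ)/def2-SVP. With that fixed, what do the bonds at C6 look like? The saddle point carries a C6-C5 bond order of 0.44 at the transition state and a C6-C7 bond order of 0.45. Around the ring it has a C7-C3 bond order of 1.28 beside a C5-C2 bond order of 1.29. The other pair of ring bonds shows a C2-C9 bond order of 1.43 beside a C9-C3 bond order of 1.44. What does the motion across the saddle point look like? Of the stretching of the two forming and breaking bonds in the imaginary mode, C6-C5 makes up 47%. Of the stretching of the two forming and breaking bonds in the imaginary mode, C6-C7 makes up 53%. How does the path run as a whole? Along the path the bonds change in one stage. How far have the bonds come by the saddle point? C6-C5 has made 47% of its change in bond order at the transition state, and C6-C7 has made 53% of its change in bond order. The two forming and breaking bonds have made 50% of their change in bond order on average. The blind forecast that the transition state would be central holds: the saddle point is central.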